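`[H]/N=[C:1](\[O:8]C)[C@@H:6](C)[O:3]N`

Notes to self: an oxygen swap across a carbon-carbon bond. C1 carries a doubly bonded nitrogen with its hydrogen, and also the methoxy oxygen O8. Its neighbour C6 carries a methyl group, a hydrogen and O3, and O3 in turn bears an amino nitrogen. The reaction as drawn: `[H]/N=[C:1](\[O:8]C)[C@@H:6](C)[O:3]N>>[H]/N=[C:1](/[O:3]N)[C@H:6](C)[O:8]C`. Comparing the two sides, C6-O8 forms and C1-O3 forms, while C6-O3 breaks and C1-O8 breaks. The two oxygens trade carbons, and the reacting atoms make a ring of four atoms at the transition state.

The forecaster expected one saddle with both oxygens bridging C1 and C6. The forecaster reasoned that the nitrogen on C1 should make the loss of O8 cheap. C1-O8 would then stretch early. C6 was thought to be an ordinary secondary carbon that could not give up O3 until O8 had begun to arrive. C6-O8 would therefore form late, past the transition state. The forecaster pictured two stages within one barrier: C1 would release O8 and accept O3, then O8 would close onto C6. The forecaster judged the reaction roughly thermoneutral, so the saddle should sit near the middle of the path. The forecaster reasoned that the bridging oxygens should make this exchange costly.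

Now the path. For all that comes next, energies are given in electronic energy at B3LYP-D3(BJ)/def2-SVP in the gas phase, unless something else is named, and a barrier is counted from the minimum at the reactant end of the path. Likewise, by bond order is meant the Wiberg bond order in the IAO basis, by charge the IAO charge.

Watch O8 and O3 between C1 and C6. 3% into the stretch of the path in which the bonds change, the electronic energy at B3LYP-D3(BJ)/def2-SVP in the gas phase stands at 25.5 kcal/mol above the minimum at the reactant end of the path; C6-O8 is 2.27 Å long (bond order 0.03), C1-O3 is 2.39 Å long (0.03), C6-O3 is 1.42 Å long (0.94), C1-O8 is 1.57 Å long (0.83).

Where does the transition state lie? The transition state comes at 50% of the stretch of the path in which the bonds change. The blind forecast that the transition state would be central holds: the four forming and breaking bonds have made 50% of their change in bond order at the transition state, on average: by that measure (under 40% early, over 60% late) it is central; where it lies on the way, in per cent of the stretch, is another measure.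

How high is that saddle? The calculation gives a barrier in electronic energy above the minimum at the reactant end of the path at ωB97M-V/def2-TZVP//B3LYP-D3(BJ)/def2-SVP in the gas phase that comes to 97.5 kcal/mol. Beside it stands a barrier in electronic energy above the minimum at the reactant end of the path at B3LYP-D3(BJ)/def2-SVP in the gas phase that comes to 94.0 kcal/mol. The blind forecast of 48.0 kcal/mol for the barrier in electronic energy above the minimum at the reactant end of the path at B3LYP-D3(BJ)/def2-SVP in the gas phase was 46.0 kcal/mol too low.

Do the four bonds change together or one after the other? On the breaking side, C1-O8 reaches half of its change at 30% of the stretch of the path in which the bonds change, and C6-O3 reaches half of its change at 45% of that stretch. For the two bonds that form, C6-O8 reaches half of its change at 56% of that stretch, and C1-O3 reaches half of its change at 71% of that stretch. So the forecast that C1 would accept O3 before O8 closed onto C6 does not hold. Along the path C1-O3 lags behind C1-O8. Turning to the sequence, the blind forecast that C1-O8 would change before C6-O8 along the path holds: along the path C1-O8 changes before C6-O8. As for the shape of the path, the forecast that the path would run in two stages does not hold: the path runs in one stage.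

Back to O8 and O3, now at the far side of the stretch. 98% into the stretch of the path in which the bonds change, the electronic energy at B3LYP-D3(BJ)/def2-SVP in the gas phase stands at 23.3 kcal/mol above the minimum at the reactant end of the path; C6-O8 is 1.42 Å long (bond order 0.94), C1-O3 is 1.59 Å long (0.82), C6-O3 is 2.28 Å long (0.03), C1-O8 is 2.36 Å long (0.03). The point at 98% of that stretch is not the path's end: its energy stands 23.0 kcal/mol above the minimum at the product end of the path. The whole step comes with a reaction energy of 0.3 kcal/mol in electronic energy between the minima at the two ends of the path at B3LYP-D3(BJ)/def2-SVP in the gas phase.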